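Which bonds does this step make, which does it change, and what sits at the atoms involved?

Read the groups at the reacting atoms straight off the drawing: `C=CC[N:5]=[N+:7]=[N-:8].C[C:2](C)=[CH:4][N+](=O)[O-]>>C=CC[N:5]1[N:7]=[N:8][C@H:4]([N+](=O)[O-])[C:2]1(C)C`. The step drawn here, read from left to right, is a 1,3-dipolar cycloaddition of an azide to an alkene.

Left of the arrow stand two molecules. The azide is a chain of three nitrogens, N5, N7 and N8, with N7 in the middle and an allyl group on N5. As drawn, N7 carries a formal plus charge and N8 a formal minus charge. The alkene partner is a nitroalkene. Its C2 bears two methyl groups, and its C4 bears a nitro group and one hydrogen. Right of the arrow stands one molecule, built around a five-membered ring of three nitrogens and two carbons. Two bonds form. N5-C2 is a new bond, and it joins the nitrogen with the allyl group to the carbon with the two methyl groups. N8-C4 is a new bond, and it joins the other end of the azide to the carbon with the nitro group. C2-C4 drops to a single bond, and so does N5-N7. N7 and N8 carry no formal charge in the product. C4 is a stereocentre there, drawn with one definite configuration.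

The two reaction energies told here are taken between the separate, relaxed molecules of the two sides, as the product side's energy less the reactant side's; a single level serves throughout, B3LYP-D3(BJ)/def2-SVP in the gas phase, for geometries and harmonic frequencies too; in this class two molecules become one. In electronic energy the reaction energy is -27.2 kcal/mol, with zero-point energy -23.2 kcal/mol: this step's correction comes to +4.0 kcal/mol. Zero-point energy is what vibrations hold even at absolute zero; two molecules end as one, so free motion has turned into further vibrations, and the product side holds more zero-point energy. Across all classes, over 22,029 computed steps in which two molecules become one (none larger than 28 non-hydrogen atoms), the median of the corrections is +4.5 kcal/mol and four in five fall between +3.4 kcal/mol and +5.6 kcal/mol; for a similar step of a class not counted here: add 4.5 kcal/mol to its electronic reaction energy; margin 1.1 kcal/mol. That margin comes from the classes counted, most of them cycloadditions, and holds less often outside them. The 636 steps counted for this class have their median correction at +4.0 kcal/mol, and four in five of the corrections lie between +3.6 kcal/mol and +4.5 kcal/mol; this step's own correction lies inside that range. With the class known, add 4.0 kcal/mol to a further step's electronic reaction energy to get the one with zero-point energy, with a margin of 0.5 kcal/mol (how far that range reaches from its median); such a margin covers the correction alone and says nothing of how accurate either reaction energy is. The coarser rule, worked on this step, gives -22.7 kcal/mol where the calculation has -23.2 kcal/mol: 0.5 kcal/mol apart, inside the coarser rule's margin of 1.1 kcal/mol. The class's rule on this step: -27.2 kcal/mol plus 4.0 kcal/mol gives -23.2 kcal/mol, which is the computed value to the tenth; the nearer estimate is the class's.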